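`FC(F)(F)[C:4]1=[CH:2][C@@H:5](C2CC2)[O:8]1>>FC(F)(F)[C:4](/[CH:2]=[CH:5]/C1CC1)=[O:8]`

`FC(F)(F)[C:4]1=[CH:2][C@@H:5](F)[O:8]1>>FC(F)(F)[C:4](/[CH:2]=[CH:5]/F)=[O:8]`

The two reactions shown share their class: either one, taken from left to right as drawn, is a four-electron ring opening of a 2H-oxete.

The single change between the two structures is the group on C5: a cyclopropyl group in the cyclopropyl member, a fluoro group in the fluoro member. On the left-hand side of each reaction stands one molecule with a four-membered ring of three carbon atoms and one oxygen atom. In that ring O8 is bonded to C4 and C5, and C2 links C4 to C5. C4 and C2 share the ring double bond, C4 carries the trifluoromethyl group, and C5 carries one hydrogen atom beside the changed group. On the right-hand side stands one molecule in which the four-membered ring is gone. O8-C5 breaks. O8-C4 rises to a double bond, which makes O8 a carbonyl oxygen on C4. C2-C5 rises to a double bond, drawn trans, with C4 and the changed group on opposite ends. C4-C2 drops to a single bond. The changed group sits directly on C5, an atom whose bonds change: on the left-hand side C5 is the ring carbon bonded to O8, and on the right-hand side it is the alkene carbon bonded to C2.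

Neither the kind of energy nor the medium changes: each number is an electronic reaction energy in the gas phase; both reaction energies are defined alike: the difference between the reactant and the product, each at its lowest located minimum, with the left-hand side subtracted; the structures of reactants and products were optimised once, at B3LYP-D3(BJ)/def2-SVP, and both levels use them; reaction energies are ranked with their signs, the more negative being the lower, and not ranked at 1.0 kcal/mol or less apart.

Taken at B3LYP/def2-SVP, the reaction energy is -30.5 kcal/mol in the cyclopropyl member's case and -26.6 kcal/mol in the fluoro member's: the cyclopropyl member is lower in reaction energy by 3.9 kcal/mol.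

The cyclopropyl member's reaction energy at B3LYP-D3(BJ)/def2-SVP amounts to -30.8 kcal/mol, the fluoro member's to -27.3 kcal/mol; the difference comes to 3.5 kcal/mol, and the lower value belongs to the cyclopropyl member.

On paper, the fluoro member's reaction forwards and the cyclopropyl member's backwards add up to an exchange, whose energy is the fluoro member's reaction energy less the cyclopropyl member's.

Between B3LYP/def2-SVP and B3LYP-D3(BJ)/def2-SVP the shifts in reaction energy are -0.3 kcal/mol for the cyclopropyl member, -0.7 kcal/mol for the fluoro member; the difference between the two changes by 0.4 kcal/mol, from +3.9 kcal/mol to +3.5 kcal/mol.

The count for this class covers 367 pairs built from 263 reactions: a pair's difference changes by a median of 0.3 kcal/mol, against 0.6 kcal/mol for a reaction energy alone, both as sizes; in eight pairs out of ten the change is 0.6 kcal/mol or less; of 309 pairs with a lower member at B3LYP/def2-SVP, that member is still the lower at B3LYP-D3(BJ)/def2-SVP in 296, the other one in none, and the call is too close in 13; this pair was itself counted for the class.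

For one more pair from the class, the difference at B3LYP-D3(BJ)/def2-SVP can be put equal to the one at B3LYP/def2-SVP, a rule that is off by 0.6 kcal/mol or less eight times out of ten; in 296 of the 309 ranked pairs the lower member stays the same; for a single reaction energy the median shift is 0.6 kcal/mol: at least twice a difference's 0.3 kcal/mol; agreement between the two settings is counted; the accuracy of either level is a separate matter.

In this pair the difference changes by 0.4 kcal/mol, within the rule's 0.6 kcal/mol; and the cyclopropyl member keeps the lower reaction energy from B3LYP/def2-SVP to B3LYP-D3(BJ)/def2-SVP.

How often such an estimate holds was counted on some computed cases of the class; for further cases it may hold less often.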